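Question: for the step below, what barrier and what reaction energy does each of three levels of theory give, and how far do the other two levels lie from the level at which the geometries were optimised?

In `N#Cc1cccc([N:6]=[N+:4]=[N-:2])c1.C/[CH:9]=[CH:5]\[N+](=O)[O-]>>C[C@H:9]1[N:6](c2cccc(C#N)c2)[N:4]=[N:2][C@H:5]1[N+](=O)[O-]`, the azide end N6 carries a benzene ring, and a cyano group stands meta to the azide on that ring. The central nitrogen N4 bears the formal positive charge and the other end, N2, the formal negative charge. On the alkene, C9 carries a methyl group and C5 carries a nitro group, and each of these two carbons also has one hydrogen.

The step drawn here, read from left to right, is a 1,3-dipolar cycloaddition of an azide to an alkene.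

Reading the product from the drawing, N6 is now bonded to the methyl-bearing carbon C9, and N2 to the nitro-bearing carbon C5. Two bonds form, N6-C9 and N2-C5. C9-C5 drops to a single bond, and N6-N4 drops to a single bond as well. The product holds a five-membered ring made of C9, N6, N4, N2 and C5, with the aryl group on N6.

At the saddle point, the reacting atoms form a ring of five atoms. This saddle point and the minima on both sides were optimised at B3LYP-D3(BJ)/def2-SVP, and each of the other two levels is a single point on those geometries. What barrier belongs to each level? How far apart do the numbers lie?

Energies are given in electronic energy at B3LYP-D3(BJ)/def2-SVP in the gas phase and a barrier is counted from the separated molecules, unless something else is named. The geometry's own level assigns this step a barrier of 12.5 kcal/mol at B3LYP-D3(BJ)/def2-SVP in the gas phase, in electronic energy, above the separated molecules. The first single point brings a barrier of 19.3 kcal/mol at B3LYP/6-31G(d)//B3LYP-D3(BJ)/def2-SVP in the gas phase, in electronic energy, above the separated molecules. The second single point brings a barrier of 15.1 kcal/mol at PBE0-D3(BJ)/def2-TZVP//B3LYP-D3(BJ)/def2-SVP in the gas phase, in electronic energy, above the separated molecules.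

Now the energy of the whole step, from the two starting molecules to the ring. The geometry's own level assigns a reaction energy of -25.1 kcal/mol at B3LYP-D3(BJ)/def2-SVP in the gas phase, in electronic energy, between the separate, relaxed molecules of the two sides. Next comes a reaction energy of -18.2 kcal/mol at B3LYP/6-31G(d)//B3LYP-D3(BJ)/def2-SVP in the gas phase, in electronic energy, between the separate, relaxed molecules of the two sides. The remaining single point brings a reaction energy of -27.9 kcal/mol at PBE0-D3(BJ)/def2-TZVP//B3LYP-D3(BJ)/def2-SVP in the gas phase, in electronic energy, between the separate, relaxed molecules of the two sides.

What remains is the distance between the levels for the barrier, taken in the same order. For the first single point, with B3LYP-D3(BJ)/def2-SVP as the reference, B3LYP/6-31G(d)//B3LYP-D3(BJ)/def2-SVP gives a barrier, counted from the separated molecules, that is 6.8 kcal/mol higher, in electronic energy in the gas phase. For the second single point, with B3LYP-D3(BJ)/def2-SVP as the reference, PBE0-D3(BJ)/def2-TZVP//B3LYP-D3(BJ)/def2-SVP gives a barrier, counted from the separated molecules, that is 2.6 kcal/mol higher, in electronic energy in the gas phase.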